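Question: how high a barrier does a class of related reactions let one estimate for the acyl shift in `[H]/N=N\C(C)=N\NC(C)=O`, and how does that estimate stand beside the calculation for the molecule itself?

Begin with the drawn structures. In the labelled reactant `[H]/N=N\[C:9](C)=[N:4]\[NH:3][C:8](C)=O`, the acetyl carbon C8 hangs on N3, the nitrogen that carries a hydrogen. N3 is bonded to N4, and N4 is drawn with a double bond to C9, the carbon that bears a methyl group and the diazene unit. In the labelled product `[H]/N=N\[C:9](C)=[N+:4](/[C:8](C)=O)[NH-:3]`, the acetyl group stands on N4 instead. N4 now holds three heavy-atom neighbours and a formal positive charge, while N3 keeps its hydrogen, is bonded to N4 alone among the heavy atoms, and takes a formal negative charge. Two bond events are needed for this. C8-N4 forms. N3-C8 breaks. The acetyl carbon moves from one nitrogen to its direct neighbour, and a neutral molecule turns into one drawn with separated formal charges. The diazene end and the two methyl groups are drawn the same on both sides.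

What does this step have to be compared with?

What makes these reactions one class: C8-N4 forms, N3-C8 breaks, and C9-N4 changes its bond order; one reactant molecule; the RGD1 data set, computed anew at B3LYP-D3(BJ)/def2-SVP. Nothing else is shared by rule. The numbers of the class are counted over 38 of the reactions of this class from the RGD1 data set that we have computed anew, each with a path of our own that joins its two ends.

Before a number is taken from such a collection, its reliability has to be asked about, and that needs a convention for the energies: energies are given in electronic energy at ωB97M-V/def2-TZVP//B3LYP-D3(BJ)/def2-SVP in the gas phase, unless something else is named, and a barrier is counted from the minimum at the reactant end of the path. How close does the card come when it is tested on its own members? The test yields a mean absolute error of 16.0 kcal/mol for the card's own estimate of the barrier in electronic energy (the median of the other members), each member left out in turn. In the same test, for 11% of the members the left-out estimate lies within two kcal/mol of the calculated barrier.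

With that caution stated, the anchor can be named. The collection has a median barrier of the class of 57.8 kcal/mol in electronic energy above the minimum at the reactant end of the path. Toward its upper edge stands a 90th-percentile barrier of the class of 72.7 kcal/mol. On the side of the energy balance it shows a median reaction energy of the class of 20.4 kcal/mol in electronic energy.

What follows for the acyl shift at hand? Here the class card's estimate of 57.2 kcal/mol for the barrier in electronic energy above the minimum at the reactant end of the path at ωB97M-V/def2-TZVP//B3LYP-D3(BJ)/def2-SVP in the gas phase, made without this reaction, came out 3.3 kcal/mol too low.

Now the molecule itself. For the migration of C8 the computed path has a barrier of 60.5 kcal/mol in electronic energy above the minimum at the reactant end of the path at ωB97M-V/def2-TZVP//B3LYP-D3(BJ)/def2-SVP in the gas phase. The charge-separated product is reached with a reaction energy of 45.1 kcal/mol in electronic energy between the minima at the two ends of the path at ωB97M-V/def2-TZVP//B3LYP-D3(BJ)/def2-SVP in the gas phase. As for the place of the summit along the path, the saddle point is late.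

How long are the two reacting bonds at the top? The collection offers a median N3-C8 length of 1.75 Å at the transition states of the class, and a 90th-percentile C8-N4 length of 2.02 Å. For the bond to N4, the class card's estimate of 1.73 Å for C8-N4 at the transition state, made without this reaction, came out 0.10 Å too long. For the bond to N3, the class card's estimate of 1.74 Å for N3-C8 at the transition state, made without this reaction, came out 0.10 Å too short. In the optimised saddle-point structure of this reaction, C8-N4 at the transition state, 1.63 Å, is shorter than N3-C8, 1.84 Å.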